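Begin with what hangs on the reacting atoms in `N#CC[N:7]=[N+:6]=[N-:3].c1coc(C[C:8]#[CH:2])n1>>N#CC[n:7]1[n:6][n:3][cH:2][c:8]1Cc1ncco1`. The alkyne `[CH:2]#[C:8]Cc1ncco1` is common to both reactions: C2 is the end carbon with its hydrogen, and C8 bears the methylene that links to the oxazole ring. N7-C8 and N3-C2 are the two bonds that form. The one change sits on N7, an atom that gains a bond. The cyanomethyl member starts from `N#CC[N:7]=[N+:6]=[N-:3]`, with a methylene between N7 and the cyano group. The 4-(trifluoromethyl)phenyl member starts from `[N-:3]=[N+:6]=[N:7]c1ccc(C(F)(F)F)cc1`, with a ring carbon bonded straight to N7 and the trifluoromethyl group across the ring from it.

From these drawings the forecaster reasoned that the aryl azide would have to give up part of its conjugation with the ring as N7 bends. It reasoned that the flat ring would also be brought close to the group on C8. The forecaster thought that the compact cyanomethyl group could turn away from that group, and that this azide would have no conjugation to lose. It expected the cyanomethyl member to have the lower barrier. It guessed a figure for the gap as well, and it reasoned that the electron pull of the two groups would partly cancel.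

Unless the sentence names something else, read every energy as electronic energy at ωB97M-V/def2-TZVP on geometries from B3LYP-D3(BJ)/def2-SVP in the gas phase and every barrier as measured from the separated molecules. The blind forecast that the cyanomethyl member would have the lower barrier holds: the barrier in electronic energy above the separated molecules at ωB97M-V/def2-TZVP//B3LYP-D3(BJ)/def2-SVP in the gas phase for the 4-(trifluoromethyl)phenyl member, 17.1 kcal/mol, is higher than that for the cyanomethyl member, 15.4 kcal/mol. Side by side, the barrier in electronic energy above the separated molecules at ωB97M-V/def2-TZVP//B3LYP-D3(BJ)/def2-SVP in the gas phase of the 4-(trifluoromethyl)phenyl member lies 1.7 kcal/mol above that of the cyanomethyl member. The blind forecast of 2.0 kcal/mol for the gap by which the cyanomethyl member would lie below the other, both barriers taken in electronic energy above the separated molecules at ωB97M-V/def2-TZVP//B3LYP-D3(BJ)/def2-SVP in the gas phase, came out 0.3 kcal/mol too large, which counts as a hit.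

Now to the transition states themselves. Charges are IAO charges and bond orders are Wiberg bond orders in the IAO basis, at B3LYP-D3(BJ)/def2-SVP. The transition state is early in both members. Take N7 next, the atom that carries the group. There the calculation has a charge of -0.22 e on N7 at the transition state of the cyanomethyl member against a charge of -0.20 e on N7 at the transition state of the 4-(trifluoromethyl)phenyl member. Then the two new bonds, N7-C8 and N3-C2. At the transition state of the cyanomethyl member, N3-C2 and N7-C8 are about equally far along. How evenly do the two bonds change in each member? The synchronicity at the transition state of the 4-(trifluoromethyl)phenyl member, 0.86, is smaller than that at the transition state of the cyanomethyl member, 0.94. The two members are about the same in the mean share of their change in bond order that the two forming bonds have made, the charge on N3, the charge on C8 and the charge on C2, all at the transition state.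

The products are `N#CCn1nncc1Cc1ncco1` and `FC(F)(F)c1ccc(-n2nncc2Cc2ncco2)cc1`. At that end of the step, the reaction energy in electronic energy between the separate, relaxed molecules of the two sides at ωB97M-V/def2-TZVP//B3LYP-D3(BJ)/def2-SVP in the gas phase for the cyanomethyl member, -77.6 kcal/mol, is lower than that for the 4-(trifluoromethyl)phenyl member, -72.5 kcal/mol. Back to the barriers once more: the barrier in electronic energy above the separated molecules at B3LYP-D3(BJ)/def2-SVP in the gas phase for the 4-(trifluoromethyl)phenyl member, 10.1 kcal/mol, is higher than that for the cyanomethyl member, 8.1 kcal/mol.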